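Both reactions start from the same alkene, `[CH2:6]=[CH:2]COC`, whose C2 bears the methoxymethyl group and whose C6 is a bare methylene end. The oxidant in each case is a peroxy acid, `[O:4]=[C:3]([O:9][OH:10])c1cc(F)cc(F)c1` or `N#Cc1cccc([C:3](=[O:4])[O:9][OH:10])c1`. Its C3 carries the carbonyl oxygen O4, the peroxide oxygen O9 and an aryl ring; O9 is joined to O10, and O10 bears H10. C6-O10 and C2-O10 form, O10-O9 and O10-H10 break, and H10-O4 forms, all in the same step. The drawn products place O10 on both C2 and C6, and the former H10 on O4, leaving a carboxylic acid on the aryl side.

The one change is the aryl group on C3: 3,5-difluorophenyl in one member, 3-cyanophenyl in the other. The group stands on C3, an atom next to O4 and O9, and no bond to C3 forms or breaks. The fluorine atoms and the cyano group stand on the ring, further off from the reacting atoms.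

From these structures the forecaster reasoned that the barrier depended on how electrophilic O10 was. The forecaster expected withdrawing groups on the ring to pull density from the carbonyl and the peroxide link. The forecaster judged two meta fluorines and one meta cyano group to be of comparable total strength. The forecaster concluded that the two barriers should come out about the same.

Barriers are counted from the separated molecules; unless something else is named they are given in electronic energy, in the gas phase, at ωB97M-V/def2-TZVP//B3LYP-D3(BJ)/def2-SVP. The blind forecast that the two barriers would come out about the same does not hold: the barrier in electronic energy above the separated molecules at ωB97M-V/def2-TZVP//B3LYP-D3(BJ)/def2-SVP in the gas phase for the 3-cyanophenyl member, 21.5 kcal/mol, is higher than that for the 3,5-difluorophenyl member, 20.0 kcal/mol. Set side by side, the barrier in electronic energy above the separated molecules at ωB97M-V/def2-TZVP//B3LYP-D3(BJ)/def2-SVP in the gas phase of the 3-cyanophenyl member lies 1.5 kcal/mol above that of the 3,5-difluorophenyl member. As to the size of that difference, the blind forecast of 0.4 kcal/mol for the gap between the two barriers in electronic energy above the separated molecules at ωB97M-V/def2-TZVP//B3LYP-D3(BJ)/def2-SVP in the gas phase came out 1.1 kcal/mol too small.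

The aryl group stands on C3, and C3 carries O4. The next bond to ask about is H10-O4. H10-O4 at the transition state of the 3-cyanophenyl member, 1.65 Å, is shorter than that bond at the transition state of the 3,5-difluorophenyl member, 1.70 Å. The optimised saddle point of the first member shows C6-O10 at 2.05 Å and C2-O10 at 2.12 Å and H10-O4 at 1.70 Å and O10-H10 at 1.01 Å and O10-O9 at 1.84 Å at the transition state of the 3,5-difluorophenyl member. Its counterpart shows C6-O10 at 2.07 Å and C2-O10 at 2.14 Å and H10-O4 at 1.65 Å and O10-H10 at 1.01 Å and O10-O9 at 1.81 Å at the transition state of the 3-cyanophenyl member. Across the two structures, the two members are about the same in the C6-O10 distance, the C2-O10 distance, the O10-H10 distance, the O10-O9 distance, the mean share of their change in bond order that the several forming and breaking bonds have made and the synchronicity, all at the transition state.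

Bond orders are Wiberg bond orders in the IAO basis, at B3LYP-D3(BJ)/def2-SVP. For the oxygen transfer, O10-O9 is further along than O10-H10 at the transition state of the 3,5-difluorophenyl member, and at the transition state of the 3,5-difluorophenyl member, H10-O4 is less advanced than C6-O10. Turning to the 3-cyanophenyl member, O10-O9 is further along than O10-H10 at the transition state of the 3-cyanophenyl member, and at the transition state of the 3-cyanophenyl member, C6-O10 is further along than H10-O4. On the position along the path, the transition state is early in both members.

At the end of the step, the reaction energy in electronic energy between the separate, relaxed molecules of the two sides at ωB97M-V/def2-TZVP//B3LYP-D3(BJ)/def2-SVP in the gas phase for the 3,5-difluorophenyl member, -50.4 kcal/mol, and that for the 3-cyanophenyl member, -51.4 kcal/mol, are about the same. A second pair of barriers closes the comparison: the barrier in electronic energy above the separated molecules at B3LYP-D3(BJ)/def2-SVP in the gas phase for the 3,5-difluorophenyl member, 8.8 kcal/mol, is lower than that for the 3-cyanophenyl member, 10.1 kcal/mol.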